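Which bonds have to be made and which broken, by atom label, in `[CH:8]#[N+:3][CH2-:7].O=C(C1CC1)[CH:5]=[CH2:6]>>O=C(C1CC1)[C@@H:5]1[CH2:7][N:3]=[CH:8][CH2:6]1`? The step drawn here, read from left to right, is a 1,3-dipolar cycloaddition of a nitrile ylide to an alkene. New on the product side are C8-C6 and C7-C5. Gone is the double bond C6-C5, which drops to a single bond, and the carbon-nitrogen triple bond of the ylide is drawn as a double bond in the product. On the left stands the ylide, a chain of three heavy atoms: C8, a carbon with one hydrogen, is triple-bonded to N3, which carries the formal plus charge, and N3 is singly bonded to C7, a methylene carbon with the formal minus charge. Its partner is a ketone: the carbonyl carbon bears a cyclopropyl ring and a vinyl group, with C5 as the vinyl carbon on the carbonyl side and C6 as the terminal methylene. On the right stands one neutral molecule with a five-membered ring, running C5, C7, N3, C8, C6. N3 and C8 hold the ring's double bond, an imine unit. C7 and C6 are ring methylenes. C5 holds one hydrogen and the cyclopropyl ketone group, and it is a stereocentre, drawn as one enantiomer.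

A reaction energy is the difference between the separate, relaxed molecules of the two sides; electronic energies in the gas phase are used throughout; the two levels differ in how the energy is computed, not in the structures: the geometries are those of B3LYP-D3(BJ)/def2-SVP. At B3LYP/def2-SVP this step's reaction energy is -64.6 kcal/mol; at B3LYP-D3(BJ)/def2-SVP it is -70.5 kcal/mol: the reaction energy shifts by -5.9 kcal/mol. Over 262 counted steps of this class, the same change of level shifts the reaction energy by -7.4 kcal/mol in the median, by -9.0 kcal/mol to -6.1 kcal/mol in eight of ten; this step is among those counted and lies over that span. On a further step of the class, take 7.4 kcal/mol off its reaction energy at B3LYP/def2-SVP to estimate the one at B3LYP-D3(BJ)/def2-SVP; 1.6 kcal/mol is the margin, as far as that span reaches from the median; the margin tells how well the one level can stand in for the other in this class, not how accurate either is. On this step: -64.6 kcal/mol less 7.4 kcal/mol gives -72.0 kcal/mol; the calculation at B3LYP-D3(BJ)/def2-SVP has -70.5 kcal/mol; the difference, 1.5 kcal/mol, is inside the margin; a step beyond the span's end nearer the median can still lie inside the margin, which is the span's longer side.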